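Student: What happens in `C[O:3][C@H:4](C)[CH2:9][NH:2]N>>C[O:3][CH2:9][C@H:4](C)[NH:2]N`, and how high does the path climb?

Tutor: The forecaster pictured a double shift across the neighbouring carbons C4 and C9. Read the drawing with that thought in mind. In the reactant, O3 is bonded to C4 and N2 is bonded to C9. In the product, O3 is bonded to C9 and N2 is bonded to C4. So two bonds form, C4-N2 and C9-O3, and two bonds break, C4-O3 and C9-N2.

The forecaster pictured O3 and N2 each bridging the two carbons in a ring of four atoms. It reasoned that both carbons would have to pass through a distorted geometry at once. The forecaster judged that an exchange of two sigma bonds would be costly by nature. It expected the lone pairs on O3 and N2 to give some help. It thought that the methyl group on C4 would help as well. The forecaster concluded with a single figure for the barrier.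

The forecaster judged a secondary ether bearing a primary hydrazine and a primary ether bearing a secondary hydrazine to be nearly equal in stability. It concluded that the reaction should be close to thermoneutral. It expected a central transition state, with the forming and breaking bonds near a symmetric stretch. The forecaster guessed one length for C4-N2 and one for C9-O3.

Now we can go through the calculation one item at a time. One convention comes in here: unless something else is named, an energy here is an electronic energy at ωB97M-V/def2-TZVP on geometries from B3LYP-D3(BJ)/def2-SVP in the gas phase, and a barrier is counted from the minimum at the reactant end of the path. Take the two ends of the path: the calculation gives a 0.8 kcal/mol reaction energy in electronic energy between the minima at the two ends of the path at ωB97M-V/def2-TZVP//B3LYP-D3(BJ)/def2-SVP in the gas phase. The top of the climb is a saddle point with a single imaginary frequency of 566i cm-1. Its height is what you asked about, and the climb comes out as an 84.0 kcal/mol barrier in electronic energy above the minimum at the reactant end of the path at ωB97M-V/def2-TZVP//B3LYP-D3(BJ)/def2-SVP in the gas phase. The blind forecast of 55.0 kcal/mol for the barrier in electronic energy above the minimum at the reactant end of the path at ωB97M-V/def2-TZVP//B3LYP-D3(BJ)/def2-SVP in the gas phase came out 29.0 kcal/mol too low.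

Next look at the four bonds themselves. Begin with the bonds that break: the optimised structure has C4-O3 measuring 1.42 Å at the reactant end of the path and C9-N2 measuring 1.45 Å. The forming bonds arrive at C4-N2 measuring 1.46 Å at the product end of the path and C9-O3 measuring 1.41 Å. Between these ends lies the saddle point, and there we have C4-N2 measuring 1.65 Å at the transition state. The forecast of 2.05 Å for C4-N2 came out 0.40 Å too long. Turn to the bond that O3 makes to C9: the saddle point has C9-O3 measuring 2.30 Å. The forecast of 2.00 Å for C9-O3 came out 0.30 Å too short. The two bonds that break stand at C4-O3 measuring 2.31 Å and C9-N2 measuring 1.61 Å. Look at O3 and its two carbons: C9-O3 at the transition state, 2.30 Å, and C4-O3, 2.31 Å, are about the same.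

Lengths are one measure, and bond orders are another. The bond orders are of Wiberg's kind, in the IAO basis and the charges are IAO charges, at B3LYP-D3(BJ)/def2-SVP. The saddle point carries a C4-N2 bond order of 0.69 at the transition state and a C9-O3 bond order of 0.13. For the breaking pair it carries a C4-O3 bond order of 0.12 and a C9-N2 bond order of 0.74. On O3 the calculation sets a charge of -0.39 e on O3 at the reactant end of the path beside a charge of -0.73 e on O3 at the transition state. On N2 it sets a charge of -0.31 e on N2 at the reactant end of the path beside a charge of -0.15 e on N2 at the transition state.

Now measure each bond against its own change. The path runs in one stage. Along the path C4-O3 changes before C9-N2, and along the path C9-N2 lags behind C4-N2. For the forming pair, C4-N2 stands at 68% of its change in bond order at the transition state, and C9-O3 stands at 11% of its change in bond order. For the breaking pair, C4-O3 stands at 90% of its change in bond order, and C9-N2 stands at 28% of its change in bond order. The four forming and breaking bonds have made 49% of their change in bond order on average. Finally, the position of the saddle point on the path: the blind forecast that the transition state would be central holds: the saddle point is central.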